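The alkyne `[CH:3]#[C:1]c1cccc(F)c1` has two unlike ends. C1 carries the aryl ring, with a fluorine on that ring in the meta position, and C3 carries a single hydrogen. The partner `[N-:4]=[N+:5]=[O:7]` is an open chain of three atoms: N4 at one end with a formal negative charge, N5 in the middle with a formal positive charge, and O7 at the other end. Each end of the chain can bond to either end of the triple bond, and N5 takes part in neither new bond. Written out with its labels, one of the two ways is `[N-:4]=[N+:5]=[O:7].Fc1cccc([C:1]#[CH:3])c1>>Fc1cccc(-[c:1]2[o:7][n:5][n:4][cH:3]2)c1`. Here O7-C1 forms and N4-C3 forms, and the five-membered ring of `Fc1cccc(-[c:1]2[cH:3][n:4][n:5][o:7]2)c1` closes with the aryl ring on the carbon next to oxygen. This is the substituted carbon at oxygen path. The rival pairing is the substituted carbon at nitrogen path: O7-C3 forms and N4-C1 forms, and the five-membered ring of `Fc1cccc(-[c:1]2[cH:3][o:7][n:5][n:4]2)c1` closes with the aryl ring on the carbon next to nitrogen. Each product ring holds two carbons, two nitrogens and one oxygen, with the two nitrogens side by side and the oxygen bonded to N5. Two bonds form on each path, and the two paths differ in the pairing alone.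

From these structures the forecaster reasoned that the three-atom chain would be a strong electron acceptor. The forecaster reasoned that the decisive interaction would be donation from the alkyne into the empty orbital of the chain. The forecaster expected the donating orbital to lean toward C3 because the aryl ring could hold the positive charge that would build at C1. The forecaster expected the accepting orbital to sit on N4 rather than on the more electronegative O7. The forecaster judged that the best orbital match would pair N4 with C3 and O7 with C1. It reasoned that C3 would attack N4 and that O7 would then close onto C1. The forecaster expected that the substituted carbon at oxygen path would have the lower barrier.

The level is ωB97M-V/def2-TZVP//B3LYP-D3(BJ)/def2-SVP in the gas phase, the energies are given in electronic energy and a barrier is counted from the separated molecules, unless something else is named. For the barriers themselves, the blind forecast that the substituted carbon at oxygen path would have the lower barrier does not hold: the barrier in electronic energy above the separated molecules at ωB97M-V/def2-TZVP//B3LYP-D3(BJ)/def2-SVP in the gas phase on the substituted carbon at oxygen path, 29.0 kcal/mol, and that on the substituted carbon at nitrogen path, 29.9 kcal/mol, are about the same.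

By bond order is meant the Wiberg bond order in the IAO basis, by charge the IAO charge, at B3LYP-D3(BJ)/def2-SVP. On each path the reacting atoms form a ring of five atoms at the transition state. The optimised saddle point of the pairing with oxygen on the aryl-bearing carbon has O7-C1 at 2.21 Å and N4-C3 at 1.99 Å at the transition state of the substituted carbon at oxygen path. Its rival has O7-C3 at 2.10 Å and N4-C1 at 2.08 Å at the transition state of the substituted carbon at nitrogen path. Turning to the position of these saddle points along their paths, the transition state is early in both paths. For the two new bonds of the rival pairing, N4-C1 and O7-C3 are about equally far along at the transition state of the substituted carbon at nitrogen path.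

Back at the energies, the barrier in electronic energy above the separated molecules at ωB97M-V/def2-TZVP//B3LYP-D3(BJ)/def2-SVP in the gas phase of the substituted carbon at nitrogen path and that of the substituted carbon at oxygen path lie 0.9 kcal/mol apart, which counts as about the same. The substituted carbon at oxygen path and the substituted carbon at nitrogen path lie too close to name a winner.

The atoms of the forming ring come next. N4 stands at the end of the chain on both paths, and the charge on N4 at the transition state of the substituted carbon at oxygen path, -0.14 e, and that at the transition state of the substituted carbon at nitrogen path, -0.15 e, are about the same. The oxygen end has O7 with a charge of -0.28 e at the transition state of the substituted carbon at oxygen path, beside O7 with a charge of -0.26 e at the transition state of the substituted carbon at nitrogen path. The two alkyne carbons of the oxygen pairing show C1 with a charge of 0.02 e at the transition state of the substituted carbon at oxygen path and C3 with a charge of -0.19 e. Those of the nitrogen pairing show C1 with a charge of -0.03 e at the transition state of the substituted carbon at nitrogen path and C3 with a charge of -0.16 e.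

For the two ring products, the reaction energy in electronic energy between the separate, relaxed molecules of the two sides at ωB97M-V/def2-TZVP//B3LYP-D3(BJ)/def2-SVP in the gas phase on the substituted carbon at oxygen path, -46.0 kcal/mol, and that on the substituted carbon at nitrogen path, -45.0 kcal/mol, are about the same. The same two saddle points also carry energies at the level of their geometries, and there the barrier in electronic energy above the separated molecules at B3LYP-D3(BJ)/def2-SVP in the gas phase on the substituted carbon at oxygen path, 23.3 kcal/mol, is lower than that on the substituted carbon at nitrogen path, 24.5 kcal/mol.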